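One group separates the two reactions. The alkyne `[CH:1]#[C:5]C` carries a methyl group on C5, and the alkyne `C#CC1CC1` carries a cyclopropyl group in the same place. The partner is the same azide in both cases, `[N-]=[N+]=Nc1ccc(F)cc1`.

Where does that group sit relative to the atoms that react? The two reactions as drawn are `Fc1ccc([N:8]=[N+:7]=[N-:2])cc1.C[C:5]#[CH:1]>>C[c:5]1[n:8](-c2ccc(F)cc2)[n:7][n:2][cH:1]1` and `Fc1ccc([N:8]=[N+:7]=[N-:2])cc1.C1CC1[C:5]#[CH:1]>>Fc1ccc(-[n:8]2[n:7][n:2][cH:1][c:5]2C2CC2)cc1`. Two bonds form in each: N8-C5 and N2-C1. The varied group is therefore attached directly to an atom that gains a bond, and C1, the neighbouring carbon of the triple bond, carries a hydrogen. Two questions are open. What does the change do to the barrier? And what does it do at each of the new bonds?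

The barrier comes first. The level is ωB97M-V/def2-TZVP//B3LYP-D3(BJ)/def2-SVP in the gas phase, the energies are given in electronic energy and a barrier is counted from the separated molecules, unless something else is named. In the calculation, from the methyl member to the cyclopropyl member the barrier in electronic energy above the separated molecules at ωB97M-V/def2-TZVP//B3LYP-D3(BJ)/def2-SVP in the gas phase goes down by 1.1 kcal/mol, from 20.3 kcal/mol to 19.2 kcal/mol.

Now the transition state of each member, where the reacting atoms C5, N8, N7, N2 and C1 form a ring of five atoms. The group stands on C5. The bond to look at there is N8-C5, and then N2-C1 at the neighbouring carbon. How long is each of them in the two structures? N8-C5 at the transition state of the methyl member, 2.29 Å, is longer than N2-C1, 2.08 Å, and N2-C1 at the transition state of the cyclopropyl member, 2.09 Å, is shorter than N8-C5, 2.30 Å.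

How do the two members compare once the progress of these bonds is included? Bond orders are Wiberg bond orders in the IAO basis, at B3LYP-D3(BJ)/def2-SVP. The two members are about the same in the N8-C5 distance, the N2-C1 distance, the share of its change in bond order that N8-C5 has made and the share of its change in bond order that N2-C1 has made, all at the transition state.

Where on the path does each saddle point stand? The transition state is early in both members.

Where does the step end? In both products, `C[c:5]1[cH:1][n:2][n:7][n:8]1-c1ccc(F)cc1` and `Fc1ccc(-[n:8]2[n:7][n:2][cH:1][c:5]2C2CC2)cc1`, a ring of five atoms has closed, with the fluorophenyl ring on N8 and the varied group on C5. Between the two sides of the step, the reaction energy in electronic energy between the separate, relaxed molecules of the two sides at ωB97M-V/def2-TZVP//B3LYP-D3(BJ)/def2-SVP in the gas phase for the methyl member, -70.7 kcal/mol, is higher than that for the cyclopropyl member, -71.9 kcal/mol.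

What do the two barriers look like at the other level named above? The barrier in electronic energy above the separated molecules at B3LYP-D3(BJ)/def2-SVP in the gas phase for the cyclopropyl member, 13.2 kcal/mol, is lower than that for the methyl member, 14.3 kcal/mol.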